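`O=[C:6]1[CH2:3]/[C:9](=C/c2ncco2)[O:7]1>>O=[C:6]=[O:7].C(c1ncco1)=[C:9]=[CH2:3]`

`O=[C:6]1[CH2:3]/[C:9](=C/c2ccoc2)[O:7]1>>O=[C:6]=[O:7].C(c1ccoc1)=[C:9]=[CH2:3]`

One class holds both reactions shown: taken from left to right as drawn, either one is a loss of carbon dioxide from a 4-alkylidene beta-lactone to an allene.

Both the oxazol-2-yl member and the 3-furyl member have the same core on the left-hand side: a four-membered lactone ring with an exocyclic carbon-carbon double bond on the ring carbon that carries the ring oxygen. On the right-hand side of each stand two molecules, carbon dioxide and an allene with one substituent. The ring atoms are C3, the methylene carbon; C6, the carbonyl carbon; O7, the ring oxygen; and C9, the alkene carbon. Two ring bonds are gone on the right-hand side: C3-C6 breaks, and O7-C9 breaks. The right-hand side also has two double bonds where the left-hand side has single bonds: C6-O7 rises to a double bond, which completes carbon dioxide, and C3-C9 rises to a double bond, which makes C3 the methylene end of the allene and C9 its central carbon. The one group changed is the ring on the outer carbon of the exocyclic double bond: oxazol-2-yl in the oxazol-2-yl member, 3-furyl in the 3-furyl member. On the left-hand side that group stands on the unlabelled methine carbon bonded to C9, and on the right-hand side it stands on the same carbon, now the allene terminus opposite C3. On both sides it is one carbon away from C9, and its own atoms carry none of the bonds that change.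

Reactants and products keep the structures optimised at B3LYP-D3(BJ)/def2-SVP, at whichever level their energy is computed; both reaction energies are defined alike: the difference between the separate, relaxed molecules of the two sides, with the left-hand side subtracted; gas phase and electronic energy are common to the four reaction energies; a difference of 1.0 kcal/mol or less is too close to call; above that, the lower reaction energy is the more negative or less positive one. The oxazol-2-yl member's reaction energy at B3LYP/def2-SVP amounts to -2.2 kcal/mol, the 3-furyl member's to -0.9 kcal/mol; the oxazol-2-yl member's reaction energy is the lower of the two, by 1.3 kcal/mol. At B3LYP-D3(BJ)/def2-SVP the reaction energy of the oxazol-2-yl member is 0.7 kcal/mol and that of the 3-furyl member 2.1 kcal/mol: a difference of 1.4 kcal/mol, and the oxazol-2-yl member lies lower. The 3-furyl member's reaction energy less the oxazol-2-yl member's equals the energy of an exchange on paper, in which the 3-furyl member's reaction runs forwards and the oxazol-2-yl member's backwards. The shifts from B3LYP/def2-SVP to B3LYP-D3(BJ)/def2-SVP are +2.9 kcal/mol (the oxazol-2-yl member) and +3.0 kcal/mol (the 3-furyl member); the difference reads +1.3 kcal/mol at B3LYP/def2-SVP and +1.4 kcal/mol at B3LYP-D3(BJ)/def2-SVP and so changes by 0.1 kcal/mol. The count for this class covers 48 pairs built from 48 reactions: the median sizes are 3.3 kcal/mol for the shift of a reaction energy and 0.2 kcal/mol for the change of a difference; in eight pairs out of ten the change stays at 0.4 kcal/mol or less; a lower member can be named at B3LYP/def2-SVP in 25 pairs: at B3LYP-D3(BJ)/def2-SVP the same member is lower in 23, the other in none, and the call is too close in 2; that count includes this pair. For a pair of the class that was not counted, take the difference as it stands at B3LYP/def2-SVP and use that value at B3LYP-D3(BJ)/def2-SVP: eight pairs out of ten stay within 0.4 kcal/mol; of the 25 ranked pairs the ranking survives in 23; for a single reaction energy the median shift is 3.3 kcal/mol, two times the difference's 0.2 kcal/mol or more; the counts compare one setting with the other and give no verdict on either level. Carried over unchanged, this pair's difference would be off by 0.1 kcal/mol, within the 0.4 kcal/mol allowed; and the oxazol-2-yl member keeps the lower reaction energy from B3LYP/def2-SVP to B3LYP-D3(BJ)/def2-SVP.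

How often such an estimate holds was counted on some computed cases of the class; for further cases it may hold less often.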